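`Cc1ccc([C:6]#[N+:9][N-:1]/[CH:4]=[CH:2]/C)cc1`

The tolyl group sits on C6, the carbon triple-bonded to N9, and N9 carries the formal plus charge. Next to N9 stands N1 with the formal minus charge, and N1 carries the vinyl unit. C4 is a plain CH on N1, and C2, at the end of that unit, carries a methyl group and one hydrogen. The two carbons that have to meet are therefore C6, with its aryl group, and C2, with its methyl group.

The reaction as drawn is `Cc1ccc([C:6]#[N+:9][N-:1]/[CH:4]=[CH:2]/C)cc1>>Cc1ccc([C:6]2=[N:9][N:1]=[CH:4][C@H:2]2C)cc1`.

As drawn, from left to right, this step is a 1,5-electrocyclisation of an N-vinyl nitrile imine.

C6-C2 forms. C4-C2 drops to a single bond, N1-C4 rises to a double bond, and C6-N9 is drawn as a double bond in the product. That product is a five-membered ring with both nitrogens in it.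

Anyone planning to make this ring has two open questions. How high is the barrier on the way there? And how much does that number differ from one level of theory to the next?

The saddle point and the minima on both sides were optimised at B3LYP-D3(BJ)/def2-SVP, and every other level here is a single point on those structures. Unless something else is named, barriers are counted from the reactant at its lowest located minimum and given in electronic energy, in the gas phase, at B3LYP-D3(BJ)/def2-SVP. For the ring closure the calculation gives a 17.0 kcal/mol barrier at B3LYP-D3(BJ)/def2-SVP in the gas phase, in electronic energy, above the reactant at its lowest located minimum. The same level puts the overall change at a reaction energy of -36.4 kcal/mol at B3LYP-D3(BJ)/def2-SVP in the gas phase, in electronic energy, between the reactant and the product, each at its lowest located minimum.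

The next two levels swap the basis set and nothing else. What comes out for the same structures? One of them yields a 13.9 kcal/mol barrier at B3LYP-D3(BJ)/6-31G(d)//B3LYP-D3(BJ)/def2-SVP in the gas phase, in electronic energy, above the reactant at its lowest located minimum, and for the overall change it has a reaction energy of -41.3 kcal/mol at B3LYP-D3(BJ)/6-31G(d)//B3LYP-D3(BJ)/def2-SVP in the gas phase, in electronic energy, between the reactant and the product, each at its lowest located minimum. Set against B3LYP-D3(BJ)/def2-SVP, B3LYP-D3(BJ)/6-31G(d)//B3LYP-D3(BJ)/def2-SVP lowers the barrier, counted from the reactant at its lowest located minimum, by 3.1 kcal/mol; both barriers are in electronic energy in the gas phase. The other yields a 15.6 kcal/mol barrier at B3LYP-D3(BJ)/def2-TZVP//B3LYP-D3(BJ)/def2-SVP in the gas phase, in electronic energy, above the reactant at its lowest located minimum, and for the overall change it has a reaction energy of -37.0 kcal/mol at B3LYP-D3(BJ)/def2-TZVP//B3LYP-D3(BJ)/def2-SVP in the gas phase, in electronic energy, between the reactant and the product, each at its lowest located minimum. Set against B3LYP-D3(BJ)/def2-SVP, B3LYP-D3(BJ)/def2-TZVP//B3LYP-D3(BJ)/def2-SVP lowers the barrier, counted from the reactant at its lowest located minimum, by 1.4 kcal/mol; both barriers are in electronic energy in the gas phase.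

The last two levels bring in another density functional, with two different basis sets. What do they say about this ring closure? The first has a 14.1 kcal/mol barrier at ωB97X-D/6-311+G(d,p)//B3LYP-D3(BJ)/def2-SVP in the gas phase, in electronic energy, above the reactant at its lowest located minimum, along with a reaction energy of -46.9 kcal/mol at ωB97X-D/6-311+G(d,p)//B3LYP-D3(BJ)/def2-SVP in the gas phase, in electronic energy, between the reactant and the product, each at its lowest located minimum. Set against B3LYP-D3(BJ)/def2-SVP, ωB97X-D/6-311+G(d,p)//B3LYP-D3(BJ)/def2-SVP lowers the barrier, counted from the reactant at its lowest located minimum, by 2.9 kcal/mol; both barriers are in electronic energy in the gas phase. The second has a 15.5 kcal/mol barrier at ωB97X-D/def2-TZVP//B3LYP-D3(BJ)/def2-SVP in the gas phase, in electronic energy, above the reactant at its lowest located minimum, along with a reaction energy of -45.0 kcal/mol at ωB97X-D/def2-TZVP//B3LYP-D3(BJ)/def2-SVP in the gas phase, in electronic energy, between the reactant and the product, each at its lowest located minimum. Set against B3LYP-D3(BJ)/def2-SVP, ωB97X-D/def2-TZVP//B3LYP-D3(BJ)/def2-SVP lowers the barrier, counted from the reactant at its lowest located minimum, by 1.5 kcal/mol; both barriers are in electronic energy in the gas phase.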